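The ring of atoms in which the bonds change is the place to start in `Cl[C:9](=[CH2:8])[CH:4]=[O:2].C[C:7](c1ccccc1)=[CH2:5]>>C[C@@:7]1(c2ccccc2)[CH2:8][C:9](Cl)=[CH:4][O:2][CH2:5]1`. The aldehyde brings O2, C4, C9 and C8, with the chlorine on C9. The alkene brings C7, which carries a methyl and a phenyl group, and the methylene end C5. At the saddle point the reacting atoms form a ring of six atoms, and its shape is endo, with the methyl group as the reference. Two bonds form, C8-C7 and O2-C5. C8-C9 drops to a single bond, C4-O2 drops to a single bond, and C7-C5 drops to a single bond. C9-C4 rises to a double bond, and the chlorine stays on C9. As drawn, from left to right, this step is a hetero-Diels-Alder reaction of a heterodiene with an alkene.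

The saddle point and the minima on both sides were optimised at B3LYP-D3(BJ)/def2-SVP in gas phase, and each other level here is a single point on those geometries. How high is the barrier at the geometry's own level? How far does that number differ from level to level, and what becomes of the reaction energy?

Unless the sentence names something else, read every energy as electronic energy at B3LYP-D3(BJ)/def2-SVP in the gas phase and every barrier as measured from the separated molecules. The calculation finds a 19.4 kcal/mol barrier in electronic energy above the separated molecules at B3LYP-D3(BJ)/def2-SVP in the gas phase. The step through to `C[C@]1(c2ccccc2)COC=C(Cl)C1` carries a reaction energy of -28.1 kcal/mol in electronic energy between the separate, relaxed molecules of the two sides at B3LYP-D3(BJ)/def2-SVP in the gas phase.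

Start with one change to the level: keep the basis set and strip off the dispersion term. That single point comes to a 29.4 kcal/mol barrier in electronic energy above the separated molecules at B3LYP/def2-SVP//B3LYP-D3(BJ)/def2-SVP in the gas phase. Its counterpart for the whole step is a reaction energy of -19.3 kcal/mol in electronic energy between the separate, relaxed molecules of the two sides at B3LYP/def2-SVP//B3LYP-D3(BJ)/def2-SVP in the gas phase. At B3LYP-D3(BJ)/def2-SVP, in electronic energy, the D3(BJ) dispersion term lowers the barrier, counted from the separated molecules, by 10.0 kcal/mol.

Next, put the dispersion term back and change the basis set alone. This single point yields an 18.5 kcal/mol barrier in electronic energy above the separated molecules at B3LYP-D3(BJ)/6-31G(d)//B3LYP-D3(BJ)/def2-SVP in the gas phase. For the whole step it yields a reaction energy of -28.0 kcal/mol in electronic energy between the separate, relaxed molecules of the two sides at B3LYP-D3(BJ)/6-31G(d)//B3LYP-D3(BJ)/def2-SVP in the gas phase. Set beside the geometry's own level, going from B3LYP-D3(BJ)/def2-SVP to B3LYP-D3(BJ)/6-31G(d)//B3LYP-D3(BJ)/def2-SVP, in electronic energy in the gas phase, moves the barrier, counted from the separated molecules, by 0.9 kcal/mol: the two values count as about the same.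

Two levels remain, and each differs from the geometry's own level in both functional and basis set. The first of them, with the dispersion term, has a 20.3 kcal/mol barrier in electronic energy above the separated molecules at PBE0-D3(BJ)/def2-TZVP//B3LYP-D3(BJ)/def2-SVP in the gas phase. Over the whole step it has a reaction energy of -32.4 kcal/mol in electronic energy between the separate, relaxed molecules of the two sides at PBE0-D3(BJ)/def2-TZVP//B3LYP-D3(BJ)/def2-SVP in the gas phase. As a shift, going from B3LYP-D3(BJ)/def2-SVP to PBE0-D3(BJ)/def2-TZVP//B3LYP-D3(BJ)/def2-SVP, in electronic energy in the gas phase, moves the barrier, counted from the separated molecules, by 0.9 kcal/mol: the two values count as about the same.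

The second of them returns a 26.1 kcal/mol barrier in electronic energy above the separated molecules at ωB97M-V/def2-TZVP//B3LYP-D3(BJ)/def2-SVP in the gas phase. Its figure for the whole step is a reaction energy of -29.4 kcal/mol in electronic energy between the separate, relaxed molecules of the two sides at ωB97M-V/def2-TZVP//B3LYP-D3(BJ)/def2-SVP in the gas phase. As a shift, going from B3LYP-D3(BJ)/def2-SVP to ωB97M-V/def2-TZVP//B3LYP-D3(BJ)/def2-SVP, in electronic energy in the gas phase, raises the barrier, counted from the separated molecules, by 6.7 kcal/mol.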